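A forecaster shown this step could see the two structures and which bonds change, and it could see no number of the calculation, neither a distance nor an energy. On the page the step is `[CH:9]#[N+:2][S-:7].CS[CH:8]=[CH2:3]>>CS[C@@H:8]1[S:7][N:2]=[CH:9][CH2:3]1`. The step drawn here, read from left to right, is a 1,3-dipolar cycloaddition of a nitrile sulfide to an alkene. Partner A is `[CH:9]#[N+:2][S-:7]`, which bears N2, S7 and C9, and partner B is `[CH2:3]=[CH:8]SC`, which bears C3 and C8.

Start with what the drawing settles. Two bonds form, C9-C3 and S7-C8. C3-C8 drops to a single bond, and C9-N2 drops from a triple to a double bond. The methylthio group stands on C8, and C9 carries the triple bond to N2. The product holds a five-membered ring in which sulfur is bonded to nitrogen.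

What the drawing leaves open has to be estimated: how far apart the reacting atoms stand at the saddle point, how high the climb is, and where on the path the saddle point lies. The forecaster reasoned that the methylthio group would make C3 the nucleophilic end of the alkene. It reasoned that C9 would be the electrophilic end of the dipole, and that C9-C3 should be the main contact. A sulfur-carbon bond should be intrinsically longer than a carbon-carbon bond, so the forecaster expected S7-C8 to stay long at the saddle point. It guessed a distance for each of the two. The forecaster judged both partners to be electron-rich. The forecaster argued from a moderate frontier-orbital match to a value for the barrier. The forecaster expected a strongly exothermic closure from a high-energy dipole, so the transition state should lie early.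

Each of these claims needs its own number, and the distances are the plainest place to begin. What separates C9 from C3 at the saddle point? The optimised structure has C9-C3 at 2.18 Å at the transition state. The forecast of 2.20 Å for C9-C3 came out 0.02 Å too long, which counts as a hit.

And the sulfur end of the dipole? In the same structure the calculation has S7-C8 at 3.16 Å. The forecast of 2.65 Å for S7-C8 came out 0.51 Å too short.

A distance means little until the finished ring stands beside it. For comparison, the ring itself has C9-C3 at 1.51 Å at the product end of the path and S7-C8 at 1.86 Å.

Before any height can be trusted, one must ask whether an intermediate interrupts the way from one end to the other. The path has a single stage.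

Now the energies. The level is ωB97M-V/def2-TZVP//B3LYP-D3(BJ)/def2-SVP in the gas phase and the energies are given in electronic energy with zero-point energy, unless something else is named; a barrier is counted from the separated molecules. How high is the climb from the two molecules? The calculation gives a barrier in electronic energy with zero-point energy above the separated molecules at ωB97M-V/def2-TZVP//B3LYP-D3(BJ)/def2-SVP in the gas phase that comes to 8.0 kcal/mol. The blind forecast of 11.5 kcal/mol for the barrier in electronic energy with zero-point energy above the separated molecules at ωB97M-V/def2-TZVP//B3LYP-D3(BJ)/def2-SVP in the gas phase came out 3.5 kcal/mol too high.

What lies at the far end of the path? Between the two sides stands a reaction energy in electronic energy with zero-point energy between the separate, relaxed molecules of the two sides at ωB97M-V/def2-TZVP//B3LYP-D3(BJ)/def2-SVP in the gas phase that comes to -49.5 kcal/mol.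

A single height hides what it is made of, so the partners have to be asked separately. What does each pay to change shape? The electronic distortion energy of partner B at B3LYP-D3(BJ)/def2-SVP in the gas phase, 3.2 kcal/mol, is smaller than that of partner A, 10.0 kcal/mol. Once they are in that shape, what do they gain from each other? Here there is an electronic interaction energy of -12.9 kcal/mol between the two distorted partners at the transition state at B3LYP-D3(BJ)/def2-SVP in the gas phase.

Where do the frontier orbitals lie? Partner A has the HOMO of partner A at -6.3 eV at B3LYP-D3(BJ)/def2-SVP and the LUMO of partner A at -0.7 eV at B3LYP-D3(BJ)/def2-SVP. Partner B has the HOMO of partner B at -5.8 eV at B3LYP-D3(BJ)/def2-SVP and the LUMO of partner B at 0.1 eV at B3LYP-D3(BJ)/def2-SVP. Two gaps can be taken from these levels. The gap from the HOMO of partner A to the LUMO of partner B at B3LYP-D3(BJ)/def2-SVP, 6.3 eV, is larger than the gap from the HOMO of partner B to the LUMO of partner A at B3LYP-D3(BJ)/def2-SVP, 5.2 eV.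

One question remains: where on the path does the saddle point lie? Distances alone cannot answer that, so a measure of bonding is needed. By bond order is meant the Wiberg bond order in the IAO basis, at B3LYP-D3(BJ)/def2-SVP. The two new bonds stand at C9-C3 with a bond order of 0.30 at the transition state and S7-C8 with a bond order of 0.16. The two multiple bonds of the drawing stand at C9-N2 with a bond order of 2.24 and C3-C8 with a bond order of 1.62. Counted as progress, C9-C3 stands at 30% of its change in bond order, and S7-C8 stands at 17% of its change in bond order. The two forming bonds have made 23% of their change in bond order on average. The calculation assigns a synchronicity of 0.71 at the transition state. The blind forecast that the transition state would be early holds: this is an early transition state.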